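How much of the one new bond exists when the step below reaches its transition state? Here is the step as drawn: `CC[C:9](=[O:2])[CH-:3][N+:1]#[C:5]C1CC1>>CC[c:9]1[o:2][c:5](C2CC2)[n:1][cH:3]1`. As drawn, from left to right, this step is a ring closure of a C-acyl nitrile ylide to an oxazole.

Read the left side with me. C9 carries an ethyl group and is double-bonded to O2. C9 is also joined to C3, which has one hydrogen and the formal negative charge. C3 is joined to N1, which has the formal positive charge, and N1 is triple-bonded to C5, which carries the cyclopropyl group. The chain therefore runs O2, C9, C3, N1, C5.

What has to form? C5-O2 forms, one new bond joining the two ends of that chain. The product on the right has a five-membered ring. What has to break? In the drawing, no bond breaks. The chain bonds are redrawn instead: C5-N1 is triple on the left and a ring bond on the right, C9-O2 is double on the left and a ring bond on the right, and C3-C9 is single on the left and a ring bond on the right.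

Which groups sit by the reacting atoms? The cyclopropyl group stands on C5, and the ethyl group stands on C9, next to O2. That leaves two open questions for you. Does the chain keep its reactant bonds while the ends approach? And do those ends take on opposite charge?

Now go to the transition state. A word on terms: by bond order is meant the Wiberg bond order in the IAO basis, by charge the IAO charge, at B3LYP-D3(BJ)/def2-SVP. How long is the new bond there? The optimised structure has C5-O2 at 2.51 Å at the transition state, against C5-O2 at 1.36 Å at the product end of the path. How far has it come? You find a bond order of 0.17 for C5-O2 at the transition state, and C5-O2 has made 10% of its change in bond order. The transition state is early.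

And the chain at that point? The saddle point has a bond order of 2.14 for C5-N1 at the transition state, a bond order of 1.63 for C9-O2 and a bond order of 1.21 for C3-C9.

What about the charges? On O2 the calculation has a charge of -0.46 e on O2 at the reactant end of the path and a charge of -0.49 e on O2 at the transition state. On C5 you see a charge of 0.04 e on C5 at the reactant end of the path and a charge of 0.14 e on C5 at the transition state.

How high is the climb? The setting, unless another is named: electronic energy, ωB97M-V/def2-TZVP//B3LYP-D3(BJ)/def2-SVP, the gas phase, with a barrier measured from the reactant at its lowest located minimum. Over this path you face a 1.2 kcal/mol barrier in electronic energy above the reactant at its lowest located minimum at ωB97M-V/def2-TZVP//B3LYP-D3(BJ)/def2-SVP in the gas phase.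

And where does the step end? The ring closes with a -46.7 kcal/mol reaction energy in electronic energy between the reactant and the product, each at its lowest located minimum at ωB97M-V/def2-TZVP//B3LYP-D3(BJ)/def2-SVP in the gas phase.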